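The reaction as drawn is `C[C:9]1=[CH:8][CH:2]=[CH:3]C1.FC(F)[CH:5]=[O:6]>>C[C@:9]12C[C@H:3]([CH:2]=[CH:8]1)[O:6][C@@H:5]2C(F)F`. C9 carries a methyl group, while C3 carries a hydrogen. A ring methylene joins C9 to C3, closing a ring of five carbons. C5 is the carbonyl carbon of the second molecule, and it carries the difluoromethyl group.

Which bonds must change? C9-C5 forms and C3-O6 forms. C5-O6 drops to a single bond, C9-C8 and C2-C3 drop to single bonds, and C8-C2 rises to a double bond. The step drawn here, read from left to right, is a hetero-Diels-Alder reaction of a diene with a heterodienophile.

How hard should this be, and how much energy should it release? The forecaster reasoned that a carbonyl partner would be sluggish beside an alkene because its pi bond would be strong and its two new bonds would form unevenly. The forecaster argued that the difluoromethyl group would pull electron density out of the carbonyl and ease the approach. The forecaster concluded that this help would leave the partner sluggish. The locked cis ring of the diene should keep the barrier from being higher. The forecaster reasoned that losing a carbon-oxygen pi bond and gaining two sigma bonds would make the step release energy. It expected the new bicyclic framework to keep that release below the one of an all-carbon counterpart.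

How high is the barrier, then? Unless something else is named, an energy here is an electronic energy at ωB97M-V/def2-TZVP on geometries from B3LYP-D3(BJ)/def2-SVP in the gas phase and a barrier is counted from the separated molecules. The saddle point has a barrier of 12.8 kcal/mol in electronic energy above the separated molecules at ωB97M-V/def2-TZVP//B3LYP-D3(BJ)/def2-SVP in the gas phase. The blind forecast of 23.0 kcal/mol for the barrier in electronic energy above the separated molecules at ωB97M-V/def2-TZVP//B3LYP-D3(BJ)/def2-SVP in the gas phase came out 10.2 kcal/mol too high.

What becomes of that figure in other kinds of energy? Zero-point energy comes first and gives a barrier of 15.1 kcal/mol in electronic energy with zero-point energy above the separated molecules at ωB97M-V/def2-TZVP//B3LYP-D3(BJ)/def2-SVP in the gas phase. The enthalpy of activation is the difference in enthalpy between the saddle point and the separated molecules: electronic energy with zero-point and thermal energy, plus the pressure-volume term. Enthalpy gives a barrier of 14.1 kcal/mol in enthalpy above the separated molecules at ωB97M-V/def2-TZVP//B3LYP-D3(BJ)/def2-SVP in the gas phase. Free energy brings a barrier of 29.0 kcal/mol in free energy (harmonic, 1 atm) above the separated molecules at ωB97M-V/def2-TZVP//B3LYP-D3(BJ)/def2-SVP in the gas phase. With the low modes treated apart, the step shows a barrier of 29.2 kcal/mol in free energy (low modes after Grimme, 1 atm) above the separated molecules at ωB97M-V/def2-TZVP//B3LYP-D3(BJ)/def2-SVP in the gas phase. Moving to the other standard state brings a barrier of 27.1 kcal/mol in free energy (harmonic, 1 M) above the separated molecules at ωB97M-V/def2-TZVP//B3LYP-D3(BJ)/def2-SVP in the gas phase. With the low modes treated apart there as well, the figure is a barrier of 27.3 kcal/mol in free energy (low modes after Grimme, 1 M) above the separated molecules at ωB97M-V/def2-TZVP//B3LYP-D3(BJ)/def2-SVP in the gas phase.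

What do other levels say on the same structures? Keeping the structures of the saddle point and of the minima on both sides as B3LYP-D3(BJ)/def2-SVP gave them, the barrier in electronic energy above the separated molecules in the gas phase is 8.5 kcal/mol at B3LYP-D3(BJ)/def2-SVP, 11.3 kcal/mol at M06-2X/6-311+G(d,p), 13.3 kcal/mol at M06-2X/def2-TZVP, 5.6 kcal/mol at PBE0-D3(BJ)/def2-SVP and 12.8 kcal/mol at ωB97M-V/def2-TZVP. Each of the other levels can also be placed against the level of the geometry. With B3LYP-D3(BJ)/def2-SVP as the reference, M06-2X/6-311+G(d,p)//B3LYP-D3(BJ)/def2-SVP gives a barrier, counted from the separated molecules, that is 2.8 kcal/mol higher, in electronic energy in the gas phase. In the same way, with B3LYP-D3(BJ)/def2-SVP as the reference, M06-2X/def2-TZVP//B3LYP-D3(BJ)/def2-SVP gives a barrier, counted from the separated molecules, that is 4.8 kcal/mol higher, in electronic energy in the gas phase. Likewise, with B3LYP-D3(BJ)/def2-SVP as the reference, PBE0-D3(BJ)/def2-SVP//B3LYP-D3(BJ)/def2-SVP gives a barrier, counted from the separated molecules, that is 2.9 kcal/mol lower, in electronic energy in the gas phase.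

Where does the step lead? The path closes with a -13.7 kcal/mol reaction energy in electronic energy between the minima at the two ends of the path at ωB97M-V/def2-TZVP//B3LYP-D3(BJ)/def2-SVP in the gas phase. A second figure is a -9.3 kcal/mol reaction energy in electronic energy between the minima at the two ends of the path at B3LYP-D3(BJ)/def2-SVP in the gas phase. The step also shows a -18.6 kcal/mol reaction energy in electronic energy between the separate, relaxed molecules of the two sides at ωB97M-V/def2-TZVP//B3LYP-D3(BJ)/def2-SVP in the gas phase. The blind forecast of -15.0 kcal/mol for the reaction energy in electronic energy between the separate, relaxed molecules of the two sides at ωB97M-V/def2-TZVP//B3LYP-D3(BJ)/def2-SVP in the gas phase came out 3.6 kcal/mol too high.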